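A: Begin with the rings. `[F:5][c:1]1ccc[cH:2][c:4]1-[c:3]1[c:7]([NH2:11])nc2c(ccc(N(C)C)c2)[cH:10]1`, molecule A, is a quinoline, a benzene ring fused to a pyridine ring, and its pyridine half holds C3, which is bonded to C4 of a separate benzene ring. A dimethylamino group sits on the fused benzene half, and the ring nitrogen is bonded to C7.

B: `O1C(N(c2c[c:15]([c:19](-[c:16]3[cH:17]c(O)c(CN)c[c:18]3[F:20])[cH:14]c2)[F:21])C[C@@H]1CO)=O`, molecule B, has no fused system at all. A pair of benzene rings is joined by C16-C19. The ring holding C16 carries an aminomethyl group and a hydroxyl group, and the ring holding C19 carries an oxazolidinone ring, attached through its nitrogen, with a hydroxymethyl group on that ring.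

A: Both axes, then, link an aromatic carbon to an aromatic carbon. In each the step is the passage of two joined aromatic rings through one plane.

B: Where do the figures come from?

A: OrbMol v2 (a neural network potential) provided structures and energies.

B: Which atoms flank each axis?

A: Around C4-C3 of molecule A, C1 bears a fluorine, C2 bears a hydrogen, C7 bears an amino group and C10 bears a hydrogen. Next to the axis of molecule B, C18 bears a fluorine, C17 bears a hydrogen, C15 bears a fluorine and C14 bears a hydrogen.

B: Alike, then, is the fluorine and hydrogen pair on one ring of each. The difference lies on the opposite ring, where a nitrogen group in molecule A takes the place of the fluorine in molecule B.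

A: And away from the axis, the drawings part company as well. The molecules differ in more than the groups next to the axis.

B: Take molecule A first. How does it pass?

A: At the top of the barrier C1 of molecule A faces C10 and C2 faces C7. The twist of one ring against the other of molecule A reads 11° at the top of the barrier, against about 55° in the starting form and about 55° in the final form. The dihedral angle C1-C4-C3-C7 of molecule A is -168° at the top of the barrier.

B: Which atoms meet there?

A: On the edge where C1 of molecule A faces C10, the closest contact at the top of the barrier is F5···H10 at 1.99 Å. On the edge where C2 of molecule A faces C7, the closest contact at the top of the barrier is H2···H11 at 1.80 Å.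

B: What happens along the axis and around it?

A: C4-C3 of molecule A moves from 1.48 Å through 1.50 Å at the top of the barrier to 1.48 Å. A turn about C7-N11 of molecule A comes with the motion.

B: And the energy?

A: The zero is the starting minimum, in gas-phase electronic energy. The calculation yields a climb of 11.2 kcal/mol to the saddle point for molecule A. A single starting conformer stands behind each barrier. The end minus the start of molecule A is 0.0 kcal/mol, too little to call one the lower.

A: How does the other one pass?

B: In the flat form of molecule B C18 lines up with C14, and C17 with C15. The angle between the two ring planes of molecule B reads 0° at the top of the barrier, against about 50° in the starting form and about 50° in the final form. The torsion angle C18-C16-C19-C15 of molecule B is 180° at the top of the barrier.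

A: Which atoms meet on its edges?

B: Where C18 of molecule B passes C14, F20···H14 closes to 1.99 Å at the top of the barrier. At the top of the barrier, where C17 of molecule B meets C15, H17···F21 is down to 1.99 Å.

A: And its frame?

B: At the top of the barrier the angle C18-C16-C19 of molecule B comes to 124°; it is 122° in the starting form and 122° in the final form. C16-C19 of molecule B is 1.48 Å in the starting form, 1.49 Å at the top of the barrier and 1.48 Å in the final form.

A: Its energy?

B: Here we read a barrier of 4.9 kcal/mol for molecule B. End minus start of molecule B is 0.1 kcal/mol, too little to call one the lower.

A: What stands behind those energies?

B: The potential aims to copy ωB97M-V with def2-TZVPD.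

A: How far did the search go?

B: Each molecule has one located saddle point here, and others may exist.

A: Set side by side, what do the barriers give?

B: The barrier of molecule A is 6.3 kcal/mol higher than that of molecule B.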